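The question is what changes at the labelled atoms in `O=[C:7]1[CH2:8][C@@:5](c2ccco2)(C(F)(F)F)[O:6]1>>O=[C:7]=[CH2:8].FC(F)(F)[C:5](c1ccco1)=[O:6]`, and how this step stands within its class. C5 carries a trifluoromethyl group and a furan ring, attached through the furan carbon next to the ring oxygen, and it is bonded to O6 and to C8. C8 is a methylene group, and its other neighbour C7 is a carbonyl carbon that also bears O6. As drawn, from left to right, this step is a [2+2] cycloreversion of a beta-lactone to a ketene and a carbonyl compound. The reactant `O=[C:7]1[CH2:8][C@@:5](c2ccco2)(C(F)(F)F)[O:6]1` holds a ring of four atoms, running O6, C7, C8, C5 and back to O6, with C5 as its stereocentre. Two bonds of this ring break: C8-C5 and O6-C7. This divides the ring between two product molecules, one holding C7 and C8, the other holding C5 and O6. No new bond joins atoms that stood apart in the reactant. The C8-C7 bond rises to a double bond. The C5-O6 bond rises to a double bond. One product, `[CH2:8]=[C:7]=O`, is ketene, whose C7 is doubly bonded to both C8 and the carbonyl oxygen. The other, `[O:6]=[C:5](c1ccco1)C(F)(F)F`, is a ketone with C5 as its carbonyl carbon and O6 as its oxygen. Reaction energies are differences between the separate, relaxed molecules of the two sides; one set of geometries, optimised at B3LYP-D3(BJ)/def2-SVP, serves both levels; the comparison is of electronic energies in the gas phase. At B3LYP-D3(BJ)/def2-SVP this step's reaction energy is 29.3 kcal/mol; at B3LYP-D3(BJ)/def2-TZVP it is 22.1 kcal/mol; that is a shift of -7.2 kcal/mol. In this class, with 167 steps counted, the shift has its median at -5.9 kcal/mol; -7.3 kcal/mol to -5.4 kcal/mol holds eight of ten; this step, one of those counted, lies inside that span. Given a further step of the class, the class's rule gives its reaction energy at B3LYP-D3(BJ)/def2-TZVP as the one at B3LYP-D3(BJ)/def2-SVP less 5.9 kcal/mol, allowing 1.4 kcal/mol, as far as that span reaches from the median; that margin is on the change of level alone. Applied to this step, the rule turns 29.3 kcal/mol into 23.4 kcal/mol (less 5.9 kcal/mol), against 22.1 kcal/mol at B3LYP-D3(BJ)/def2-TZVP; 1.3 kcal/mol apart, inside the margin. With the geometries unchanged, a better level, ωB97M-V/def2-TZVP, gives this step a reaction energy of +31.1 kcal/mol.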